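In the labelled reaction `C[C:6]1=[CH:3][CH2:7][CH:11]=[C:5](c2ccccc2Cl)[CH2:4]1>>C[c:6]1[cH:3][cH:7][cH:11][c:5](-c2ccccc2Cl)[cH:4]1.[H][H]`, C4 stands between C6, which carries the methyl group, and C5, which carries the chlorophenyl group. C7 stands opposite C4 in the six-membered ring, between C3 and C11, and carries no substituent besides its hydrogens. The chlorine sits on the phenyl ring, next to the carbon joined to C5. Both C7 and C4 are saturated as drawn, with H7 on C7 and H4 on C4.

The step drawn here, read from left to right, is a loss of dihydrogen from a cyclohexa-1,4-diene to an arene.

Two bonds break and one forms: C7-H7 and C4-H4 break, and H7-H4 forms. In the product, the methyl group remains on C6 and the chlorophenyl group remains on C5.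

From these structures, one would expect both groups to act as spectators. The forecaster reasoned that C7-H7 and C4-H4 would have to stretch a long way at the saddle point. It reasoned that H7 and H4 would have to approach each other closely, and it expected the conjugated ring to be incomplete at that stage. The forecaster concluded that these demands would fix the height of the barrier. For the overall balance, the new ring should release energy. The forecaster reasoned that exchanging the two broken bonds for H7-H4 and one extra carbon-carbon pi bond would pay much of that energy back, and it expected the electronic energy to end downhill.

How high is the saddle point? Energies are given in electronic energy at ωB97M-V/def2-TZVP//B3LYP-D3(BJ)/def2-SVP in the gas phase, unless something else is named, and a barrier is counted from the minimum at the reactant end of the path. The calculation finds a 49.8 kcal/mol barrier in electronic energy above the minimum at the reactant end of the path at ωB97M-V/def2-TZVP//B3LYP-D3(BJ)/def2-SVP in the gas phase for this step. On the height of the saddle point, the blind forecast of 44.0 kcal/mol for the barrier in electronic energy above the minimum at the reactant end of the path at ωB97M-V/def2-TZVP//B3LYP-D3(BJ)/def2-SVP in the gas phase was 5.8 kcal/mol too low.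

The saddle point and the minima can stay fixed while the energy is evaluated with other methods. Keeping the structures of the saddle point and of the minima on both sides as B3LYP-D3(BJ)/def2-SVP gave them, the barrier in electronic energy above the minimum at the reactant end of the path in the gas phase is 45.5 kcal/mol at B3LYP-D3(BJ)/def2-SVP, 51.2 kcal/mol at B3LYP/6-31G(d), 51.5 kcal/mol at M06-2X/6-31G(d) and 49.8 kcal/mol at ωB97M-V/def2-TZVP. Set against B3LYP-D3(BJ)/def2-SVP, B3LYP/6-31G(d)//B3LYP-D3(BJ)/def2-SVP raises the barrier, counted from the minimum at the reactant end of the path, by 5.7 kcal/mol, both in electronic energy in the gas phase. In the same comparison, set against B3LYP-D3(BJ)/def2-SVP, M06-2X/6-31G(d)//B3LYP-D3(BJ)/def2-SVP raises the barrier, counted from the minimum at the reactant end of the path, by 6.0 kcal/mol, both in electronic energy in the gas phase.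

The continuum media come next. Going from the gas phase to a conductor-like polarizable continuum model of acetonitrile at B3LYP-D3(BJ)/def2-SVP, in electronic energy, moves the barrier, counted from the minimum at the reactant end of the path, by 0.5 kcal/mol, which counts as about the same. Next, going from the gas phase to the SMD (solvation model based on density) continuum model of acetonitrile at B3LYP-D3(BJ)/def2-SVP, in electronic energy, moves the barrier, counted from the minimum at the reactant end of the path, by 0.2 kcal/mol, which counts as about the same. Then, going from the gas phase to a conductor-like polarizable continuum model of toluene at B3LYP-D3(BJ)/def2-SVP, in electronic energy, moves the barrier, counted from the minimum at the reactant end of the path, by 0.2 kcal/mol, which counts as about the same. Finally, going from the gas phase to the SMD (solvation model based on density) continuum model of toluene at B3LYP-D3(BJ)/def2-SVP, in electronic energy, moves the barrier, counted from the minimum at the reactant end of the path, by 0.1 kcal/mol, which counts as about the same.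

The path ends at the arene and dihydrogen. The step closes with a -1.3 kcal/mol reaction energy in electronic energy between the minima at the two ends of the path at B3LYP-D3(BJ)/def2-SVP in the gas phase. It also carries a 1.4 kcal/mol reaction energy in electronic energy between the minima at the two ends of the path at ωB97M-V/def2-TZVP//B3LYP-D3(BJ)/def2-SVP in the gas phase. The blind forecast of -7.0 kcal/mol for the reaction energy in electronic energy between the minima at the two ends of the path at ωB97M-V/def2-TZVP//B3LYP-D3(BJ)/def2-SVP in the gas phase was 8.4 kcal/mol too low.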